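Start with what sits on the reacting carbons in `CO/[CH:9]=[CH:8]/[CH:2]=[CH:5]/C.CCOC(=O)[C:1]#[CH:7]>>CCOC(=O)[C:1]1=[CH:7][C@@H:9](OC)[CH:8]=[CH:2][C@H:5]1C`. At one end of the four-carbon chain of `C/[CH:5]=[CH:2]/[CH:8]=[CH:9]/OC`, C9 carries a methoxy group. At the other end, C5 carries a methyl group. The alkyne `[CH:7]#[C:1]C(=O)OCC` has the ethyl ester on C1 and a plain hydrogen on C7.

Two new bonds form, C5-C1 and C9-C7. C2-C8 rises to a double bond, while C5-C2 and C8-C9 drop to single bonds. The triple bond C1-C7 drops to a double bond. The product `CCOC(=O)[C:1]1=[CH:7][C@@H:9](OC)[CH:8]=[CH:2][C@H:5]1C` is a six-membered carbon ring, with the methyl carbon next to the ester carbon and the methoxy carbon next to C7.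

As drawn, from left to right, this step is a Diels-Alder reaction with an alkyne as the dienophile. Turning an acyl group about its bond to the alkyne carbon can give more than one saddle point, and only one of them is given here, so its barrier is not shown to be the lowest; in a check of twelve reactions of ester and ketone alkynes (b3lyp-d3bj with def2-svp, three starts each, one group turned) two or three were found, the next about as high as the lowest on ten.

The forecaster reasoned that the methoxy group on C9 would push electron density through the chain. It reasoned that the ester would pull density out of the alkyne and make C7 the most electrophilic site. It mistook C9 for the diene's nucleophilic end, which is really the far carbon, C5, and so it expected the C9-C7 bond to join the most nucleophilic and most electrophilic atoms, and that pairing to lower the barrier. The forecaster thought that a tight approach forced by the alkyne would cost energy. For the overall step, the forecaster expected a strongly downhill result because two new sigma bonds would replace pi bonds. It reasoned that an alkyne would give a more downhill step than an alkene and that the new ring would be flexible.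

Now for the climb itself. The setting, unless another is named: electronic energy, ωB97M-V/def2-TZVP//B3LYP-D3(BJ)/def2-SVP, the gas phase, with a barrier measured from the separated molecules. The saddle point stands at a barrier of 18.0 kcal/mol in electronic energy above the separated molecules at ωB97M-V/def2-TZVP//B3LYP-D3(BJ)/def2-SVP in the gas phase. The blind forecast of 19.0 kcal/mol for the barrier in electronic energy above the separated molecules at ωB97M-V/def2-TZVP//B3LYP-D3(BJ)/def2-SVP in the gas phase turned out 1.0 kcal/mol too high, which counts as a hit.

Next comes a barrier of 19.0 kcal/mol in electronic energy with zero-point energy above the separated molecules at ωB97M-V/def2-TZVP//B3LYP-D3(BJ)/def2-SVP in the gas phase. Moving to enthalpy, the climb stands at a barrier of 18.4 kcal/mol in enthalpy above the separated molecules at ωB97M-V/def2-TZVP//B3LYP-D3(BJ)/def2-SVP in the gas phase. For free energy the figure is a barrier of 32.1 kcal/mol in free energy (harmonic, 1 atm) above the separated molecules at ωB97M-V/def2-TZVP//B3LYP-D3(BJ)/def2-SVP in the gas phase. The low-mode treatment brings a barrier of 33.1 kcal/mol in free energy (low modes after Grimme, 1 atm) above the separated molecules at ωB97M-V/def2-TZVP//B3LYP-D3(BJ)/def2-SVP in the gas phase.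

A standard state is the reference amount that a free energy refers to, either a fixed gas pressure or, for dissolved molecules, a fixed concentration. The concentration reference brings a barrier of 30.2 kcal/mol in free energy (harmonic, 1 M) above the separated molecules at ωB97M-V/def2-TZVP//B3LYP-D3(BJ)/def2-SVP in the gas phase. Its low-mode partner is a barrier of 31.2 kcal/mol in free energy (low modes after Grimme, 1 M) above the separated molecules at ωB97M-V/def2-TZVP//B3LYP-D3(BJ)/def2-SVP in the gas phase.

All the figures so far start from the separated molecules. The other starting point is the pair of partners at the reactant end of the path. That zero gives a barrier of 21.2 kcal/mol in electronic energy above the complex of the two partners at ωB97M-V/def2-TZVP//B3LYP-D3(BJ)/def2-SVP in the gas phase. Counted from the complex of the two partners the barrier in electronic energy at B3LYP-D3(BJ)/def2-SVP in the gas phase is 4.9 kcal/mol higher than counted from the separated molecules. The depth of the complex is no sharp number here: in a double-zeta basis close partners borrow each other's basis functions, and that lowers both the complex and the transition state by a few kcal/mol against the separated molecules. On the same zero, the free-energy figure at the concentration reference is a barrier of 24.3 kcal/mol in free energy (harmonic, 1 M) above the complex of the two partners at ωB97M-V/def2-TZVP//B3LYP-D3(BJ)/def2-SVP in the gas phase.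

Last comes where the step leads. The calculation gives a -63.4 kcal/mol reaction energy in electronic energy between the separate, relaxed molecules of the two sides at ωB97M-V/def2-TZVP//B3LYP-D3(BJ)/def2-SVP in the gas phase. The blind forecast of -42.0 kcal/mol for the reaction energy in electronic energy between the separate, relaxed molecules of the two sides at ωB97M-V/def2-TZVP//B3LYP-D3(BJ)/def2-SVP in the gas phase turned out 21.4 kcal/mol too high. The path ends show a -60.2 kcal/mol reaction energy in electronic energy between the minima at the two ends of the path at ωB97M-V/def2-TZVP//B3LYP-D3(BJ)/def2-SVP in the gas phase. A second figure is a -59.0 kcal/mol reaction energy in electronic energy between the minima at the two ends of the path at B3LYP-D3(BJ)/def2-SVP in the gas phase.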